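`N#Cc1ccc(-[c:6]2[n:9][n:7][n:4](-c3ccccc3)[n:2]2)cc1`

Take a look at the ring in the middle of this molecule before anything else. It is a five-membered ring of one carbon and four nitrogens, a tetrazole, and it carries two groups. C6, the ring carbon, bears a benzene ring with a cyano group in the para position, and N4 bears a plain phenyl group. N2 stands between those two substituted atoms, while N9 and N7 sit side by side and carry no group at all. Here is the reaction as drawn: `N#Cc1ccc(-[c:6]2[n:9][n:7][n:4](-c3ccccc3)[n:2]2)cc1>>N#Cc1ccc([C:6]#[N+:2][N-:4]c2ccccc2)cc1.[N:9]#[N:7]`.

What leaves? Compare the two sides atom by atom, and you find N9 and N7 standing alone on the right as dinitrogen. Which ring bonds must go, then? N9 is tied to C6 and N7 is tied to N4, so C6-N9 breaks and N4-N7 breaks. Now follow the atoms that stay behind. C6 keeps its benzene ring and its link to N2. N4 keeps its phenyl group and its link to N2. You are left with an open chain of three atoms, C6, N2 and N4, with an aryl group at each end.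

How is that chain drawn? C6-N2 ends as a triple bond, N2 carries a formal plus charge and N4 carries a formal minus charge: this is a nitrile imine. The product therefore holds two carbon-nitrogen triple bonds as drawn, the one of the cyano group and C6-N2. And the departing fragment? N7-N9 ends as the triple bond of dinitrogen. Notice also that no bond forms between atoms that were apart in the reactant: this step only opens the ring and rearranges the bonds already there.

How high is the barrier to this ring opening? Energies are electronic, at B3LYP-D3(BJ)/def2-SVP; the barrier is counted from the minimum at the reactant end of the path; each number in a solvent rests on single points at the gas-phase geometries and is set against the gas phase; 0.5 kcal/mol or less counts as about the same. The path in question runs from the intact ring to the open chain and dinitrogen. For that loss of dinitrogen, the calculation finds a barrier of 38.9 kcal/mol in the gas phase. For acetonitrile, the conductor-like model raises the barrier by 1.2 kcal/mol; SMD raises it by 2.2 kcal/mol. For toluene, the conductor-like model raises the barrier by 0.7 kcal/mol; SMD raises it by 1.7 kcal/mol. Between the two solvents in the conductor-like model the barrier differs by 0.5 kcal/mol, which counts as about the same. Charges are IAO charges. The labelled atoms are C6, N9, N7, N4 and N2, the atoms of the ring as drawn: C6-N9 and N4-N7 break, while C6-N2 and N7-N9 gain bond order. Signs aside, the labelled atoms bear 0.56 e less charge at the transition state than at the reactant end of the path. In every 100 steps computed alike whose labelled atoms bear over 0.10 e less charge, signs aside, at the transition state, acetonitrile in the conductor-like model lowers the barrier in 31, raises it in 33 and leaves it about the same in 36: this step belongs to the 33 with the higher barrier; in SMD acetonitrile raises this step's barrier.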